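Which bonds have to be made and which broken? In `C=C[C:4](=[O:6])[C:1](C)(C)[C:8](=O)[OH:3]` the acid hydrogen H3 sits on O3, and in `C=C[C:4]([OH:6])=[C:1](C)C` it sits on O6. O6-H3 forms and O3-H3 breaks. The acid carbon C8 leaves as `O=[C:8]=[O:3]`, and for that C1-C8 breaks. The remaining changes can be read off the drawings as well. C8-O3 rises to a double bond, C1-C4 rises to a double bond, and C4-O6 drops to a single bond.

How are these six atoms arranged when the changes take place? At the saddle point the reacting atoms H3, O3, C8, C1, C4 and O6 form a ring of six atoms.

What has to be known before any height is quoted? The convention comes ahead of the energies: barriers are counted from the minimum at the reactant end of the path; unless something else is named they are given in electronic energy, in the gas phase, at B3LYP-D3(BJ)/def2-SVP. The saddle point and the minima on both sides were optimised at B3LYP-D3(BJ)/def2-SVP, and every other level is a single point on those geometries.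

A barrier is always a barrier at some level. How much does this one move when the level is changed? Two questions are open. What does leaving out the dispersion term do, with the basis set kept? What does the change to the other functional with its own basis set do?

To the former question the calculation gives a plain answer: going from B3LYP-D3(BJ)/def2-SVP to B3LYP/def2-SVP//B3LYP-D3(BJ)/def2-SVP, in electronic energy in the gas phase, moves the barrier, counted from the minimum at the reactant end of the path, by 0.0 kcal/mol, which counts as about the same. For the latter the calculation shows that going from B3LYP-D3(BJ)/def2-SVP to ωB97M-V/def2-TZVP//B3LYP-D3(BJ)/def2-SVP, in electronic energy in the gas phase, raises the barrier, counted from the minimum at the reactant end of the path, by 4.4 kcal/mol.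

How high, then, is the climb itself at each of the three levels? The calculation finds that, with the saddle point and the minima on both sides kept as optimised at B3LYP-D3(BJ)/def2-SVP, the barrier in electronic energy above the minimum at the reactant end of the path in the gas phase comes to 18.6 kcal/mol at B3LYP-D3(BJ)/def2-SVP, 18.6 kcal/mol at B3LYP/def2-SVP and 23.0 kcal/mol at ωB97M-V/def2-TZVP.

What remains to be asked is where the path ends relative to its start. At the geometry's own level the calculation gives a reaction energy of -0.6 kcal/mol in electronic energy between the minima at the two ends of the path at B3LYP-D3(BJ)/def2-SVP in the gas phase. The single point beside it gives a reaction energy of -1.9 kcal/mol in electronic energy between the minima at the two ends of the path at B3LYP/def2-SVP//B3LYP-D3(BJ)/def2-SVP in the gas phase. The third level gives a reaction energy of -1.5 kcal/mol in electronic energy between the minima at the two ends of the path at ωB97M-V/def2-TZVP//B3LYP-D3(BJ)/def2-SVP in the gas phase.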